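`[H]/[O+:2]=[C-:5]/[CH:7](N)[C:6](=O)O`

Let us start at the board with the bonds: C6-C5 forms and C6-C7 breaks. We write the reactant as `[H]/[O+:2]=[C-:5]/[CH:7](N)[C:6](=O)O` and the product as `N/[CH:7]=[C:5](\[OH:2])[C:6](=O)O`. In the reactant the carboxylic acid carbon C6 hangs on C7, which also carries the amino group and one hydrogen. Next to C7 stands C5, drawn with a negative formal charge and double-bonded to the positively charged O2, which bears a hydrogen. In the product the acid group stands on C5. So the whole carboxyl group moves from one carbon to its neighbour. The drawing also changes around it: C5-O2 drops to a single bond, and C5-C7 rises to a double bond. The formal charges are gone in the product, and we are left with a hydroxyl group on C5 and an amino group on C7 across a carbon-carbon double bond.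

At the saddle point the reacting atoms C5, C6 and C7 form a ring of three atoms. We hold on to that shape for the saddle point alone.

Now the questions. How high is the climb to that three-membered arrangement? And how much does the number move when we keep the structures and change the level? Before any energy goes on the board we fix our convention: what follows is electronic energy at B3LYP-D3(BJ)/def2-SVP in the gas phase wherever nothing else is named, with each barrier counted from the minimum at the reactant end of the path.

We take the geometry's own level, then its partner that lacks the dispersion term, then the other level in our set. The calculation gives the following for this migration: keeping the structures of the saddle point and of the minima on both sides as B3LYP-D3(BJ)/def2-SVP gave them, the barrier in electronic energy above the minimum at the reactant end of the path in the gas phase is 9.0 kcal/mol at B3LYP-D3(BJ)/def2-SVP, 8.9 kcal/mol at B3LYP/def2-SVP and 10.2 kcal/mol at M06-2X/def2-TZVP.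

What does the dispersion term do here? The calculation finds that at B3LYP-D3(BJ)/def2-SVP, in electronic energy, the D3(BJ) dispersion term moves the barrier, counted from the minimum at the reactant end of the path, by 0.2 kcal/mol, which counts as about the same.

And the step to the remaining level? According to the calculation, going from B3LYP-D3(BJ)/def2-SVP to M06-2X/def2-TZVP//B3LYP-D3(BJ)/def2-SVP, in electronic energy in the gas phase, raises the barrier, counted from the minimum at the reactant end of the path, by 1.2 kcal/mol.

What of the energy between the two ends of the path? At the geometry's own level the calculation gives a reaction energy in electronic energy between the minima at the two ends of the path at B3LYP-D3(BJ)/def2-SVP in the gas phase that comes to -61.6 kcal/mol.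

For the partner level we write down a reaction energy in electronic energy between the minima at the two ends of the path at B3LYP/def2-SVP//B3LYP-D3(BJ)/def2-SVP in the gas phase that comes to -61.8 kcal/mol.

For the remaining level the calculation gives a reaction energy in electronic energy between the minima at the two ends of the path at M06-2X/def2-TZVP//B3LYP-D3(BJ)/def2-SVP in the gas phase that comes to -58.5 kcal/mol.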